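Take the drawing as it stands: `Fc1ccc([C:2]([CH2:3][CH2:8][CH:7]=[CH2:1])=[CH2:5])cc1>>Fc1ccc([C:2](=[CH2:3])[CH2:5][CH2:1][CH:7]=[CH2:8])cc1`. On the left, the one substituent worth a second look is the aryl group on C2, a phenyl ring with a fluorine para to the chain. C2 has three carbon neighbours: that ring, the terminal methylene C5 through a double bond, and the methylene C3 through a single bond. The aryl group therefore sits right next to both C3 and C5. C5 carries two hydrogens. C3 and C8 are plain methylene groups joined to each other, with hydrogens on them and nothing else. C7 carries one hydrogen and is double-bonded to C1, a second terminal methylene. No heteroatom sits on any of the six reacting atoms: the fluorine stands on the ring, at the position opposite the carbon that joins the ring to C2.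

As drawn, from left to right, this step is a Cope rearrangement.

Walk along the chain and the six atoms run C5, C2, C3, C8, C7, C1. C2-C5 and C1-C7 are the double bonds at its two ends, and C8-C3 is the single bond in its middle. In this step C1-C5 forms, joining the two terminal methylene carbons. C8-C3 breaks. C2-C5 drops to a single bond, and so does C1-C7. C3-C2 rises to a double bond, and C7-C8 rises to a double bond as well. One carbon-carbon single bond is made and one is lost, and the two double bonds change places.

Now read the right-hand side. C2 keeps the aryl group, with C3 as its terminal methylene and C5 as a chain methylene. C5 is bonded to C1, C1 to C7, and C7 carries one hydrogen and the terminal methylene C8. Strip off the labels and both sides are the same compound, `C=CCCC(=C)c1ccc(F)cc1`: the atoms have swapped roles, and the molecule has stayed what it was. In the calculation, the reacting atoms at the saddle point form a ring of six atoms, in a boat shape.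

A bond's progress is the share made of its change in Wiberg bond order from end to end of the path; the energies, electronic, in the gas phase, at B3LYP-D3(BJ)/def2-SVP, count from the minimum at the reactant end of the path. 37.7 kcal/mol is the barrier, 0.0 kcal/mol the reaction energy. The saddle point has C1-C5 at 2.17 Å (bond order 0.43) and C8-C3 at 2.16 Å (bond order 0.44). There the two forming and breaking bonds have come 50% of their way on the mean; in its class, 509 steps computed alike, the median is 49% and eight of ten lie between 47% and 53%: this step lies inside that span. Of these steps the half with a reaction energy of -2.0 kcal/mol or under has its saddle points at a median of 48%, the other half at 50%: in this class the bonds have come less far at the saddle points of the steps with the lower reaction energies; this step is of the half with the higher reaction energies. Three classes computed alike, in the order of their median reaction energies, each with that median and with the median of how far the bonds have come at its saddle points: 67 steps of the kind an allylboration of an aldehyde: -36.4 kcal/mol, 38%; 174 steps of the kind a 6 pi electrocyclic ring closure: -22.7 kcal/mol, 40%; this step's own class, 509 steps: -2.0 kcal/mol, 49%. A next step of this step's class has 4 points to allow for around the class's median: eight of ten or more of its steps keep within that; less far the lower that next step's reaction energy.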